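`C[C@@H:9]1[O:4][C:3](=O)[CH2:7][CH:2]=[C:8]1c1ccc(Cl)cc1`

The bonds to be broken, C7-C3 and C9-O4, and the bonds whose order changes, C7-C2, C8-C9, O4-C3 and C2-C8, are read from the labelled reaction `C[C@@H:9]1[O:4][C:3](=O)[CH2:7][CH:2]=[C:8]1c1ccc(Cl)cc1>>C/[CH:9]=[C:8](\c1ccc(Cl)cc1)[CH:2]=[CH2:7].O=[C:3]=[O:4]`. No pair of atoms that is unbonded on the left becomes bonded on the right. The step drawn here, read from left to right, is a retro-hetero-Diels-Alder loss of carbon dioxide from a 3,6-dihydro-2-pyranone to a diene.

The reactant `C[C@@H:9]1[O:4][C:3](=O)[CH2:7][CH:2]=[C:8]1c1ccc(Cl)cc1` is a single molecule built on a six-membered ring of one oxygen and five carbons. The ring runs from O4 through C3, C7, C2 and C8 to C9 and back to O4. C3 is the carbonyl carbon of a cyclic ester: it bears an exocyclic oxygen and is bonded to the ring oxygen O4 and to C7. C7 is a methylene group between C3 and C2. C2 bears one hydrogen and is joined to C8 by the one carbon-carbon double bond of the ring. C8 carries a para-chlorophenyl group. C9, the stereocentre of the ring, bears a methyl group and one hydrogen. The para-chlorophenyl group and the methyl group take part in none of the bond changes.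

The C7-C3 bond breaks and the C9-O4 bond breaks, and C3 leaves the ring with O4 and the exocyclic oxygen as `O=[C:3]=[O:4]`, where O4-C3 rises to a double bond. Among the four carbons that remain, C7-C2 rises to a double bond, C8-C9 rises to a double bond, and C2-C8 drops to a single bond. The new open chain `[CH2:7]=[CH:2]/[C:8](=[CH:9]/C)c1ccc(Cl)cc1` is a diene with a terminal methylene at C7, and its C8-C9 double bond carries the para-chlorophenyl group on C8 and the methyl group on C9 on the same side, as drawn.

B3LYP-D3(BJ)/def2-SVP, gas phase, for energies, geometries and harmonic frequencies alike; in this class one molecule passes through the saddle point, and both barriers count from the reactant at its lowest located minimum. Vibrations keep half a quantum each even at absolute zero: the zero-point energy; its change on the way to the saddle point goes into the barrier. A correction of -2.7 kcal/mol leads from 37.2 kcal/mol in electronic energy to 34.5 kcal/mol with zero-point energy. 491 reactions counted for the class: a median correction of -2.5 kcal/mol, four in five between -2.8 kcal/mol and -2.1 kcal/mol. What to try on a further reaction of the class: take off 2.5 kcal/mol, allow a margin of 0.4 kcal/mol; at least four cases in five stayed inside that. For this reaction the median correction gives 34.7 kcal/mol, the computed barrier 34.5 kcal/mol: a gap of 0.2 kcal/mol, inside the margin.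

How often such an estimate holds was counted on some computed cases of the class; for further cases it may hold less often.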